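What becomes of the atoms when this silyl azide meets this aryl alkyne, and what barrier does the step carry?

Begin with the groups on the reacting atoms, as the drawing gives them: `C[Si](C)(C)[N:6]=[N+:2]=[N-:5].Clc1ccc([C:9]#[CH:3])cc1>>C[Si](C)(C)[n:6]1[n:2][n:5][c:9](-c2ccc(Cl)cc2)[cH:3]1`. The step drawn here, read from left to right, is a 1,3-dipolar cycloaddition of an azide to an alkyne.

The azide, `C[Si](C)(C)[N:6]=[N+:2]=[N-:5]`, is a chain of three nitrogens. N6, at one end, carries a trimethylsilyl group, attached through silicon. N2, in the middle, bears the formal positive charge. N5, at the other end, bears the formal negative charge and has no substituent. N6-N2 and N2-N5 are both drawn as double bonds.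

The alkyne, `Clc1ccc([C:9]#[CH:3])cc1`, has a terminal carbon, C3, carrying one hydrogen. Its other carbon, C9, is attached directly to a benzene ring, and that ring has a chlorine para to C9. C3-C9 is drawn as a triple bond.

Two bonds form in this step. N6-C3 joins the silylated nitrogen to the terminal carbon, and N5-C9 joins the unsubstituted end of the azide to the aryl-bearing carbon.

The product, `C[Si](C)(C)[n:6]1[n:2][n:5][c:9](-c2ccc(Cl)cc2)[cH:3]1`, holds a new five-membered triazole ring made of three nitrogens and two carbons. In that ring N6 bears the trimethylsilyl group, C3 bears its hydrogen, and C9 bears the chlorophenyl group. N2 and N5 carry no formal charge.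

Electronic energies in the gas phase, barriers from the complex of the two partners; both levels on geometries from B3LYP-D3(BJ)/def2-SVP. Between B3LYP/def2-SVP and B3LYP-D3(BJ)/def2-SVP this step's barrier moves by +2.4 kcal/mol: from 22.4 kcal/mol to 24.8 kcal/mol. In its class the 93 steps computed alike have a median move of -1.0 kcal/mol; between -1.9 kcal/mol and +0.4 kcal/mol fall eight of ten moves: this step lies over the upper end of that span. The allowance is larger than the size of the class's median move, -1.0 kcal/mol, and carries more weight; on a next step computed alike the B3LYP/def2-SVP barrier and the class's median together estimate the barrier that B3LYP-D3(BJ)/def2-SVP would give, allowance 1.4 kcal/mol: eight of ten or more of the counted steps lay inside. This step's own barriers, 22.4 kcal/mol at B3LYP/def2-SVP and 24.8 kcal/mol at B3LYP-D3(BJ)/def2-SVP, differ by 2.4 kcal/mol; once the median is added the distance is 3.4 kcal/mol (the sum: 21.4 kcal/mol): outside the allowance; on this step the median added makes the miss larger, not smaller. This step is one of the 93 steps counted.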